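`CCOC(=O)[C:8]#[N+:1][S-:6].CC[C:7]#[C:5]C(=O)OC`

The bonds to be made and broken are read from the labels C8, N1, S6, C7 and C5 in `CCOC(=O)[C:8]#[N+:1][S-:6].CC[C:7]#[C:5]C(=O)OC>>CCOC(=O)[c:8]1[n:1][s:6][c:7](CC)[c:5]1C(=O)OC`. The step drawn here, read from left to right, is a 1,3-dipolar cycloaddition of a nitrile sulfide to an alkyne. Two bonds have to be made, C8-C5 and S6-C7, and none has to break entirely. The nitrile sulfide `CCOC(=O)[C:8]#[N+:1][S-:6]` is a chain of three atoms, C8, N1 and S6. C8 carries a triple bond to N1, N1 bears a formal positive charge, and S6, the end of the chain, bears a formal negative charge. Its other bond leads from C8 to an ethyl ester group, attached through the carbonyl carbon. The alkyne `CC[C:7]#[C:5]C(=O)OC` has C7 and C5 joined by a triple bond. Neither carbon bears hydrogen: C7 carries an ethyl group, and C5 carries a methyl ester group, also attached through its carbonyl carbon. The two ends of the alkyne therefore differ, and the reaction as drawn pairs them in one way. C5, the ester-bearing carbon, is joined to C8, the carbon of the nitrile sulfide. C7, the ethyl-bearing carbon, is joined to S6. Each end of the new C8-C5 bond thus bears an ester group. C8-N1 and C5-C7 remain links between the same atoms, and neither is drawn as a triple bond in the product. The product `CCOC(=O)[c:8]1[n:1][s:6][c:7](CC)[c:5]1C(=O)OC` holds a new five-membered ring made up of C8, N1, S6, C7 and C5, closed by the two new bonds, and it carries no formal charges. In this class two molecules meet at the saddle point; level, geometries and harmonic frequencies: B3LYP-D3(BJ)/def2-SVP; ideal gases, 298.15 K, 1 atm each; barriers count from the separated molecules. The Gibbs free energy of activation is the electronic barrier plus the changes in zero-point energy and thermal enthalpy, plus the entropy term, which is minus the temperature times the change in entropy. A correction of +14.4 kcal/mol leads from 2.4 kcal/mol in electronic energy to 16.8 kcal/mol in free energy. Two molecules become one unit at the saddle point, so free motion turns into vibration: the entropy term alone comes to +14.0 kcal/mol. Over 337 counted reactions of the class: a median of +12.0 kcal/mol, +10.6 kcal/mol to +13.8 kcal/mol for four in five; here it lies over that range. What to try on a further reaction of the class: add 12.0 kcal/mol, allow a margin of 1.8 kcal/mol; at least four cases in five stayed inside that. Here: 14.4 kcal/mol by the sum, 16.8 kcal/mol by the calculation: 2.4 kcal/mol apart, outside the margin.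

How often such an estimate holds was counted on some computed cases of the class; for further cases it may hold less often.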